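A: For `C#[C:5][NH:6][CH:4]=[O:2]>>[H]/[N:6]=[CH:4]/[O:2][C:5]#C`, how much does the barrier depend on the level of theory I choose?

B: Begin with the ring of four reacting atoms at the saddle point: C5, N6, C4 and O2. Now read the two sides of the drawing to see what happens inside that ring. On the left, C5 is a carbon of the triple bond and is bound to N6. N6 carries a hydrogen and is also bound to C4, and C4 is joined to O2 by a double bond. On the right, C5 is bound to O2, and the hydrogen stays on N6. So the group with the triple bond travels from nitrogen to oxygen: C5-O2 forms and N6-C5 breaks. Meanwhile N6-C4 rises to a double bond and C4-O2 drops to a single bond.

The saddle point and the minima on both sides were optimised at B3LYP-D3(BJ)/def2-SVP. Every other level here is a single point on those geometries. Two questions are open. How high does the saddle point stand above the reactant end of the path, and what number does each single point return on the same geometries?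

Some bookkeeping comes next: energies are given in electronic energy at B3LYP-D3(BJ)/def2-SVP in the gas phase, unless something else is named, and a barrier is counted from the minimum at the reactant end of the path. For this step the calculation arrives at a 68.1 kcal/mol barrier in electronic energy above the minimum at the reactant end of the path at B3LYP-D3(BJ)/def2-SVP in the gas phase. The first single point shares its basis set with the geometry's level and yields a 68.0 kcal/mol barrier in electronic energy above the minimum at the reactant end of the path at B3LYP/def2-SVP//B3LYP-D3(BJ)/def2-SVP in the gas phase. The next one brings a new functional and a new basis set, and it returns a 68.2 kcal/mol barrier in electronic energy above the minimum at the reactant end of the path at M06-2X/def2-TZVP//B3LYP-D3(BJ)/def2-SVP in the gas phase. The third single point, with another functional again, brings a 66.0 kcal/mol barrier in electronic energy above the minimum at the reactant end of the path at ωB97M-V/def2-TZVP//B3LYP-D3(BJ)/def2-SVP in the gas phase.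

Now turn to the far end of the path, where the two minima can be set side by side. The optimised structures carry a reaction energy in electronic energy between the minima at the two ends of the path at B3LYP-D3(BJ)/def2-SVP in the gas phase that comes to 25.5 kcal/mol. Taking the single points in the same sequence, the first comes with a reaction energy in electronic energy between the minima at the two ends of the path at B3LYP/def2-SVP//B3LYP-D3(BJ)/def2-SVP in the gas phase that comes to 25.4 kcal/mol. The second one delivers a reaction energy in electronic energy between the minima at the two ends of the path at M06-2X/def2-TZVP//B3LYP-D3(BJ)/def2-SVP in the gas phase that comes to 22.1 kcal/mol. The third one delivers a reaction energy in electronic energy between the minima at the two ends of the path at ωB97M-V/def2-TZVP//B3LYP-D3(BJ)/def2-SVP in the gas phase that comes to 23.1 kcal/mol.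

Back at the saddle point, you can now set each single point against the geometry's own level, in that same sequence. To begin with, going from B3LYP-D3(BJ)/def2-SVP to B3LYP/def2-SVP//B3LYP-D3(BJ)/def2-SVP, in electronic energy in the gas phase, moves the barrier, counted from the minimum at the reactant end of the path, by 0.1 kcal/mol, which counts as about the same. Next, going from B3LYP-D3(BJ)/def2-SVP to M06-2X/def2-TZVP//B3LYP-D3(BJ)/def2-SVP, in electronic energy in the gas phase, moves the barrier, counted from the minimum at the reactant end of the path, by 0.1 kcal/mol, which counts as about the same. And for the third, going from B3LYP-D3(BJ)/def2-SVP to ωB97M-V/def2-TZVP//B3LYP-D3(BJ)/def2-SVP, in electronic energy in the gas phase, lowers the barrier, counted from the minimum at the reactant end of the path, by 2.1 kcal/mol.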